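`Clc1ccc(/[CH:2]=[S+:5]/[O-:9])cc1.C1CC1[C:4]#[CH:6]>>Clc1ccc([C@@H:2]2[S:5][O:9][CH:6]=[C:4]2C2CC2)cc1`

`Clc1ccc(/[CH:2]=[S+:5]/[O-:9])cc1.FC(F)(F)[C:4]#[CH:6]>>FC(F)(F)[C:4]1=[CH:6][O:9][S:5][C@@H:2]1c1ccc(Cl)cc1`

One class holds both reactions shown: taken from left to right as drawn, either one is a 1,3-dipolar cycloaddition of a sulfine (a thiocarbonyl oxide) to an alkyne.

One change only: where the cyclopropyl member has a cyclopropyl group on C4, the trifluoromethyl member has a trifluoromethyl group.

Left-hand side, both members: two separate molecules. One is the sulfine, a chain C2-S5-O9 with a para-chlorophenyl ring and a hydrogen on C2, a double bond between C2 and S5, a formal plus charge on S5 and a formal minus charge on O9. The other is a terminal alkyne, C4 triple-bonded to C6, with a hydrogen on C6 and the varied group on C4.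

Right-hand side, both members: one neutral molecule with a five-membered ring, running C2, S5, O9, C6, C4 and back to C2. Two bonds are new there: C2-C4 forms, and O9-C6 forms, which closes the ring. C2-S5 drops to a single bond. C4-C6 is triple on the left and double on the right. The formal charges on S5 and O9 are gone, and no drawn bond is lost outright. C2 is a stereocentre on the right, drawn as one configuration.

The varied group sits directly on C4, an atom whose bonds change, on both sides: on the left it hangs on the alkyne carbon, on the right on the ring carbon that is bonded to C2 and doubly bonded to C6.

The reaction energies compared come from the single level B3LYP-D3(BJ)/def2-SVP, for the gas phase; the four numbers rest on the structures optimised at B3LYP-D3(BJ)/def2-SVP, on which the harmonic frequencies are computed at the same level; a reaction energy is, for both members, the difference between the separate, relaxed molecules of the two sides, left-hand side subtracted from right-hand side; a difference of 1.0 kcal/mol or less is too close to call; above that, the lower reaction energy is the more negative or less positive one; the conditions behind a free energy are an ideal gas at 1 atm for each molecule, and 298.15 K; where two molecules become one, the free motion of two is traded for vibration in one, and the entropy so lost puts the reaction energy in free energy above the electronic one.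

Taken in electronic energy, the reaction energy is -61.1 kcal/mol in the cyclopropyl member's case and -70.0 kcal/mol in the trifluoromethyl member's: the trifluoromethyl member is lower in reaction energy by 8.9 kcal/mol.

In free energy the reaction energy of the cyclopropyl member is -43.4 kcal/mol and that of the trifluoromethyl member -53.2 kcal/mol, so that the trifluoromethyl member lies 9.8 kcal/mol lower.

On paper, the trifluoromethyl member's reaction forwards and the cyclopropyl member's backwards add up to an exchange, whose energy is the trifluoromethyl member's reaction energy less the cyclopropyl member's.

As the kind of energy changes, the cyclopropyl member's reaction energy shifts by +17.7 kcal/mol, the trifluoromethyl member's by +16.8 kcal/mol; the difference reads -8.9 kcal/mol in electronic energy and -9.8 kcal/mol in free energy and so changes by 0.9 kcal/mol.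

The count for this class covers 566 pairs built from 461 reactions: the median sizes are 17.2 kcal/mol for the shift of a reaction energy and 0.6 kcal/mol for the change of a difference; in eight pairs out of ten the change stays at 1.0 kcal/mol or less; a lower member can be named in electronic energy in 435 pairs: in free energy the same member is lower in 403, the other in none, and the call is too close in 32; this pair was itself counted.

On a further pair from this class, estimate the difference in free energy by the one in electronic energy; eight times out of ten the two lie within 1.0 kcal/mol; in 403 of the 435 ranked pairs the lower member stays the same; for a single reaction energy the median shift is 17.2 kcal/mol, two times the difference's 0.6 kcal/mol or more; whether the harmonic treatment is right in itself, these counts do not say.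

This pair's own difference changes by 0.9 kcal/mol between the two settings, within the rule's 1.0 kcal/mol; the ranking is the same both times: the trifluoromethyl member lies lower in electronic energy and in free energy.

How often such an estimate holds was counted on some computed cases of the class; for further cases it may hold less often.

A basis as small as def2-SVP describes oxidised sulfur poorly. With the geometries unchanged, a better level, ωB97M-V/def2-TZVP, gives electronic reaction energies of -51.6 kcal/mol for the cyclopropyl member and -59.5 kcal/mol for the trifluoromethyl member.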